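`C[Si](C)(C)Cc1cc[c:1]([N:4]=[N+:5]=[N-:2])[n:7]c1`

The azide group sits on C1 through N4, and its chain runs on from N4 through N5 to the terminal N2. As drawn, N5 carries the formal positive charge and N2 the formal negative one. C1 is a carbon of a pyridine ring, and one of its ring neighbours is the nitrogen N7. Counted along the atoms, N2 stands four bonds from N7, by way of N5, N4 and C1. A trimethylsilylmethyl group stands on the ring carbon opposite C1, so it is bonded to none of the labelled atoms. The silicon atom and its three methyl groups lie outside the new ring.

The step as drawn is `C[Si](C)(C)Cc1cc[c:1]([N:4]=[N+:5]=[N-:2])[n:7]c1>>C[Si](C)(C)Cc1cc[c:1]2[n:4][n:5][n:2][n:7]2c1`. As drawn, from left to right, this step is an azide-tetrazole ring closure.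

The product as drawn carries no formal charges and holds a five-membered ring fused to the six-membered ring. The one bond that forms is N7-N2, and it closes that ring. The six-membered ring of the reactant stays in the product, with C1 and N7 now shared by both rings. In the reactant N7 has two bonding partners, both in the ring; in the product N2 is a third. The other two bonds in play are C1-N4 and N5-N2, and both lie in the new ring.

For all that follows, barriers are counted from the minimum at the reactant end of the path; unless something else is named they are given in electronic energy, in the gas phase, at B3LYP-D3(BJ)/def2-SVP. Throughout, bond orders are Wiberg bond orders in the IAO basis.

The bond to look at is N7-N2: at 3% of the stretch of the path in which the bonds change the electronic energy at B3LYP-D3(BJ)/def2-SVP in the gas phase is 14.4 kcal/mol above the minimum at the reactant end of the path, with N7-N2 at 2.43 Å (bond order 0.10).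

How high does the climb go? The calculation gives a barrier of 20.4 kcal/mol in electronic energy above the minimum at the reactant end of the path at B3LYP-D3(BJ)/def2-SVP in the gas phase. Beside it stands a barrier of 19.9 kcal/mol in electronic energy above the minimum at the reactant end of the path at ωB97M-V/def2-TZVP//B3LYP-D3(BJ)/def2-SVP in the gas phase.

Where does the transition state lie? The transition state comes at 48% of the stretch of the path in which the bonds change, and judged by how far the bond changes have come, the transition state is early.

And what do N7 and N2 show at that point? At 48% of the stretch of the path in which the bonds change the electronic energy at B3LYP-D3(BJ)/def2-SVP in the gas phase is 20.4 kcal/mol above the minimum at the reactant end of the path, with N7-N2 at 1.98 Å (bond order 0.45).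

In how many stages do the bonds change? Along the path the bonds change in one stage.

At what point of the stretch has N7-N2 come to the middle of its change? N7-N2 is half changed at 60% of the stretch of the path in which the bonds change.

Again the bond to look at is N7-N2: at 99% of the stretch of the path in which the bonds change the electronic energy at B3LYP-D3(BJ)/def2-SVP in the gas phase is 4.9 kcal/mol above the minimum at the reactant end of the path, with N7-N2 at 1.42 Å (bond order 1.11).

The point at 99% of that stretch is not the path's end: its energy stands 4.2 kcal/mol above the minimum at the product end of the path. For the whole step, the calculation arrives at a reaction energy in electronic energy between the minima at the two ends of the path at B3LYP-D3(BJ)/def2-SVP in the gas phase that comes to 0.7 kcal/mol. B3LYP-D3(BJ)/def2-SVP puts this step's reaction energy too high: on the same geometries ωB97M-V/def2-TZVP gives -5.2 kcal/mol. In electronic energy the step is therefore downhill, not uphill.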